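`C[CH:6]=[N+:9]=[N-:5].CC(C)N(C)[C:3]#[N:4]>>CC(C)N(C)[C:3]1=[N:4][N:5]=[N:9][C@@H:6]1C`

`[CH2:6]=[N+:9]=[N-:5].CC(C)N(C)[C:3]#[N:4]>>CC(C)N(C)[C:3]1=[N:4][N:5]=[N:9][CH2:6]1`

One class holds both reactions shown: taken from left to right as drawn, either one is a 1,3-dipolar cycloaddition of a diazo compound to a cyano group.

The single change between the two structures is one group: a methyl group in the methyl member, a hydrogen atom in the hydrogen member. The left-hand side of each reaction holds two molecules. One is the diazo compound, in which C6 is doubly bonded to N9 and N9 to N5, with a positive formal charge on N9 and a negative one on N5. The other, the same molecule in both reactions, is a cyano compound: its cyano group, C3 triply bonded to N4, stands on a nitrogen bearing a methyl and an isopropyl group. The right-hand side holds one molecule, with a ring of five atoms: C3, N4, N5, N9 and C6. In both reactions this side has two bonds that the left-hand side has not, C6-C3 and N5-N4. C6-N9 drops to a single bond, C3-N4 is a double bond where the left-hand side has a triple bond, and the two formal charges are gone. The varied group sits directly on C6, an atom whose bonds change, on each side: on the diazo carbon at the left, on the ring carbon bonded to C3 and N9 at the right.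

One definition serves both members: right-hand side less left-hand side, taken between the separate, relaxed molecules of the two sides; neither the kind of energy nor the level changes: each number is an electronic reaction energy at B3LYP-D3(BJ)/def2-SVP; lower means further towards the negative; at 1.0 kcal/mol or less apart, two reaction energies are too close to call; in the solvent model no structure is relaxed again: reactants and products stand as optimised in the gas phase.

In the gas phase, -24.4 kcal/mol is computed as the reaction energy of the methyl member, -23.2 kcal/mol as that of the hydrogen member: the methyl member is lower in reaction energy by 1.2 kcal/mol.

The reaction energies in a conductor-like polarizable continuum model of toluene are -25.5 kcal/mol (the methyl member) and -24.6 kcal/mol (the hydrogen member): too close to call, the difference being 0.9 kcal/mol.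

The difference, the hydrogen member's reaction energy less the methyl member's, is itself a reaction energy: that of a formal exchange, the hydrogen member's reaction run forwards and the methyl member's run backwards.

On going from the gas phase to the conductor-like model of toluene the reaction energy of the methyl member shifts by -1.1 kcal/mol, the one of the hydrogen member by -1.4 kcal/mol: the difference goes from +1.2 kcal/mol to +0.9 kcal/mol, a change of 0.3 kcal/mol.

From 40 reactions of this class 50 pairs were formed and counted: a reaction energy shifts by 0.7 kcal/mol in the median, a difference by 0.5 kcal/mol (sizes only); eight in ten differences change by 1.3 kcal/mol at most; ranking is possible in the gas phase for 41 pairs: in the conductor-like model of toluene the ranking comes out the same in 32, opposite in none, too close to call in 9; the pairs counted for the class include this pair.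

Given a further pair from this class, the difference in the conductor-like model of toluene can be put equal to the one in the gas phase, a rule that is off by 1.3 kcal/mol or less eight times out of ten; in 32 of the 41 ranked pairs the lower member stays the same; one reaction energy alone shifts by 0.7 kcal/mol in the median, more than the 0.5 kcal/mol of a difference but short of double; what is measured is the change of medium, not the error of the continuum model.

The rule, applied to this pair, misses by 0.3 kcal/mol, within the 1.3 kcal/mol allowed; and a ranking is possible in the gas phase (the methyl member lower) but not in the conductor-like model of toluene.

How often such an estimate holds was counted on some computed cases of the class; for further cases it may hold less often.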